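A: Take the step as drawn: `c1(n(c2[n:5]cccc2n1)C1CCCC1)-c1ccc2n(C)ccc2c1.[CH3:2][Br:1]>>[n+:5]1([CH3:2])cccc2c1n(c(-c1cc3ccn(c3cc1)C)n2)C1CCCC1.[Br-:1]`. N5 is a ring nitrogen bearing no substituent. One of its neighbours is a ring carbon bearing hydrogen, the other a fusion carbon, and that fusion carbon carries the nitrogen with the cyclopentyl group. C2 bears three hydrogens and Br1.

B: Which bonds change?

A: N5-C2 forms and C2-Br1 breaks. In the products N5 bears a formal positive charge and Br1 is a bromide anion.

The step is a displacement of halide from an alkyl halide by the ring nitrogen of a pyridine-type ring.

B: So how high does the barrier lie? And when you quote one, which kind of energy do you mean, and counted from what?

A: Throughout, counting starts at the separate molecules, in gas-phase electronic energy, save where noted. The source of both energies and geometries is OrbMol v2 (a neural network potential). On that footing the saddle point has a 28.4 kcal/mol barrier above the separate molecules, in electronic energy. The barrier rests on a single initial conformer.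

B: That is the bare electronic energy. What does the free-energy figure use for the soft vibrations?

A: The treatment after Grimme places each vibration's entropy between that of a harmonic oscillator and that of a free rotor, the softer vibrations lying closer to the rotor, while zero-point energy and enthalpy stay harmonic. On the scale of free energy (298 K and 1 atm, low modes treated after Grimme), the barrier counted from the separate molecules stands 13.0 kcal/mol above its value in electronic energy. The same saddle point then carries a 41.4 kcal/mol barrier above the isolated molecules, in free energy.

B: And if the two molecules are counted as a pair in contact?

A: Then the calculation returns a 33.8 kcal/mol barrier above the partners' complex, in electronic energy. Put side by side, from the two partners' complex the electronic barrier is 5.4 kcal/mol higher than from the separated molecules.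

B: And in free energy, from that same pair?

A: There the saddle point carries a 35.6 kcal/mol barrier above the partners' complex, in free energy. The potential stands in for ωB97M-V in def2-TZVPD.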